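Read from the drawn structures, the step is `[cH:6]1[cH:11][n:7][n:9][cH:10][n:4]1.CC(C)/[CH:1]=[CH:5]/C>>CC(C)[C@@H:1]1[C@H:10]2[N:9]=[N:7][C@H:11]([CH:6]=[N:4]2)[C@H:5]1C`. As drawn, from left to right, this step is a Diels-Alder reaction of an azine with an alkene. The six-membered ring holds three nitrogens and three carbons, and all three carbons carry hydrogen as their only substituent. C10 stands between N9 and N4, so it has two nitrogen neighbours; C11 stands between N7 and C6, so it has one nitrogen and one carbon neighbour. C6 lies between C11 and N4, and N7 is bonded to N9. On the alkene, C1 bears the isopropyl group and C5 the methyl group, and each of these two carbons also holds one hydrogen. The two alkene carbons thus differ in their substituent, and the two ring carbons that react differ in their neighbours.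

Two bonds form, C11-C5 and C10-C1, and they join the alkene to ring carbons that lie opposite each other. In the drawn product C10 and C11 are linked through three bridges: N9 and N7, N4 and C6, C1 and C5. As drawn, C5-C1 drops to a single bond, N7-N9 rises to a double bond, and C6-N4 rises to a double bond. What the drawing leaves open is how this happens along the path.

For the numbers, the setting, unless another is named: electronic energy, B3LYP-D3(BJ)/def2-SVP, the gas phase; a barrier is measured from the complex of the two partners. For the bonds, the bond orders are of Wiberg's kind, in the IAO basis. The atoms to watch are the pair C11 and C5 and the pair C10 and C1. The point at 50% of the stretch of the path in which the bonds change has an electronic energy at B3LYP-D3(BJ)/def2-SVP in the gas phase of 23.1 kcal/mol above the complex of the two partners, with 2.20 Å for C11-C5 (bond order 0.34), 2.18 Å for C10-C1 (0.34). Where on the path does the transition state lie? The transition state lies at 55% of the stretch of the path in which the bonds change. The two forming bonds have made 42% of their change in bond order at the transition state, on average: by that measure (under 40% early, over 60% late) it is central; where it lies on the way, in per cent of the stretch, is another measure. At the transition state, C10-C1 and C11-C5 are about equally far along. The calculation finds a barrier in electronic energy above the complex of the two partners at B3LYP-D3(BJ)/def2-SVP in the gas phase that comes to 23.2 kcal/mol. Beside it stands a barrier in electronic energy above the complex of the two partners at ωB97M-V/def2-TZVP//B3LYP-D3(BJ)/def2-SVP in the gas phase that comes to 24.7 kcal/mol.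

Do C11-C5 and C10-C1 change together or one after the other? Along the path C10-C1 and C11-C5 change together. Along the path the bonds change in one stage. Counted bond by bond, C11-C5 reaches half of its change at 60% of the stretch of the path in which the bonds change, and C10-C1 reaches half of its change at 60% of that stretch.

Turning again to C11-C5 and C10-C1, the point at 96% of the stretch of the path in which the bonds change has an electronic energy at B3LYP-D3(BJ)/def2-SVP in the gas phase of 0.1 kcal/mol below the complex of the two partners, with 1.71 Å for C11-C5 (bond order 0.86), 1.70 Å for C10-C1 (0.87). From the point at 96% of that stretch the energy has 8.6 kcal/mol yet to fall to the minimum at the product end of the path. The calculation gives a reaction energy in electronic energy between the minima at the two ends of the path at B3LYP-D3(BJ)/def2-SVP in the gas phase that comes to -8.7 kcal/mol. With the geometries unchanged, a better level, ωB97M-V/def2-TZVP, gives this step a reaction energy of -15.1 kcal/mol.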